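Student: When somebody quotes a barrier for this rearrangement, what number do I get if the level of theory is changed?

Tutor: Let us begin with the molecule, `Fc1cccc([C:5]([CH2:3][O:6][CH:7]=[CH2:2])=[CH2:8])c1`. The reacting atoms form a chain: C2 and C7 are the two carbons of the vinyl group, C7 is bonded to the oxygen O6, O6 is bonded to the methylene carbon C3, C3 is bonded to C5, and C5 carries the terminal methylene C8 as a double bond. C5 also bears the fluorophenyl ring, with the fluorine meta to the point of attachment. The two chain ends, C2 and C8, are both unsubstituted methylene carbons.

Now the product, `Fc1cccc([C:5](=[CH2:3])[CH2:8][CH2:2][CH:7]=[O:6])c1`. C2-C8 forms and O6-C3 breaks. C7-O6 rises to a double bond, which gives the aldehyde, and C3-C5 rises to a double bond, which gives a new terminal alkene still attached to the aryl ring. C2-C7 drops to a single bond, and C5-C8 drops to a single bond. At the saddle point the reacting atoms form a ring of six atoms, in a chair shape.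

How high is the climb to that saddle point, and what energy separates the two sides? For what comes next, energies are given in electronic energy at B3LYP-D3(BJ)/def2-SVP in the gas phase, unless something else is named, and a barrier is counted from the reactant at its lowest located minimum. The saddle point stands at a 26.1 kcal/mol barrier in electronic energy above the reactant at its lowest located minimum at B3LYP-D3(BJ)/def2-SVP in the gas phase. For the aldehyde the calculation finds a reaction energy in electronic energy between the separate, relaxed molecules of the two sides at B3LYP-D3(BJ)/def2-SVP in the gas phase that comes to -17.9 kcal/mol.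

What do the other levels say? Take the pair that share a functional, beginning with the one that has the 6-31G(d) basis set: going from B3LYP-D3(BJ)/def2-SVP to M06-2X/6-31G(d)//B3LYP-D3(BJ)/def2-SVP, in electronic energy in the gas phase, raises the barrier, counted from the reactant at its lowest located minimum, by 4.6 kcal/mol. With its partner, going from B3LYP-D3(BJ)/def2-SVP to M06-2X/6-311+G(d,p)//B3LYP-D3(BJ)/def2-SVP, in electronic energy in the gas phase, raises the barrier, counted from the reactant at its lowest located minimum, by 4.3 kcal/mol, and the two sides are separated by a reaction energy in electronic energy between the separate, relaxed molecules of the two sides at M06-2X/6-311+G(d,p)//B3LYP-D3(BJ)/def2-SVP in the gas phase that comes to -17.4 kcal/mol. Then come the two remaining levels. For one of them, going from B3LYP-D3(BJ)/def2-SVP to ωB97X-D/def2-SVP//B3LYP-D3(BJ)/def2-SVP, in electronic energy in the gas phase, raises the barrier, counted from the reactant at its lowest located minimum, by 6.0 kcal/mol. For the other, going from B3LYP-D3(BJ)/def2-SVP to ωB97M-V/def2-TZVP//B3LYP-D3(BJ)/def2-SVP, in electronic energy in the gas phase, raises the barrier, counted from the reactant at its lowest located minimum, by 4.5 kcal/mol.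

To have every barrier side by side: keeping the structures of the saddle point and of the minima on both sides as B3LYP-D3(BJ)/def2-SVP gave them, the barrier in electronic energy above the reactant at its lowest located minimum in the gas phase is 26.1 kcal/mol at B3LYP-D3(BJ)/def2-SVP, 30.4 kcal/mol at M06-2X/6-311+G(d,p), 30.7 kcal/mol at M06-2X/6-31G(d), 30.6 kcal/mol at ωB97M-V/def2-TZVP and 32.1 kcal/mol at ωB97X-D/def2-SVP.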